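Start with the drawn rings. Both reactants, `c1ccc([C:5]2=[N:8][C@H:2](C3CC3)[CH2:9]2)cc1` and `CC(=O)[C@@H:2]1[CH2:9][C:5](c2ccccc2)=[N:8]1`, are four-membered rings holding one nitrogen. A phenyl group sits on C5, C5 is double-bonded to N8, and C9 is a methylene between C5 and C2. C2 carries a hydrogen and the one group that differs: cyclopropyl in the first member, acetyl in the second. Everything else in the two molecules is identical.

What has to happen can be read from the products, `[CH2:9]=[C:5](/[N:8]=[CH:2]\C1CC1)c1ccccc1` and `[CH2:9]=[C:5](/[N:8]=[CH:2]\C(C)=O)c1ccccc1`: C9-C2 breaks, C9-C5 rises to a double bond, N8-C2 rises to a double bond, and C5-N8 drops to a single bond. So the changed group stands directly on a reacting atom: C2 loses its bond to C9 and gains double-bond character toward N8.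

From the structures alone, the forecaster pictured an orbital developing on C2 during the opening. It reasoned that a group able to interact with that orbital would ease the opening. The forecaster thought the acetyl group would act as a strong pi acceptor and pull on the electrons of the breaking bond. It expected the cyclopropyl group to be a mild donor and a much weaker conjugating partner. The forecaster concluded that the acetyl member would have the lower barrier and expected a clear gap between the two members.

What follows is electronic energy at ωB97M-V/def2-TZVP on geometries from B3LYP-D3(BJ)/def2-SVP in the gas phase wherever nothing else is named, with each barrier counted from the reactant at its lowest located minimum. The blind forecast that the acetyl member would have the lower barrier holds: the barrier in electronic energy above the reactant at its lowest located minimum at ωB97M-V/def2-TZVP//B3LYP-D3(BJ)/def2-SVP in the gas phase for the acetyl member, 37.1 kcal/mol, is lower than that for the cyclopropyl member, 40.3 kcal/mol. On the size of the gap, the blind forecast of 3.0 kcal/mol for the gap by which the acetyl member would lie below the other, both barriers taken in electronic energy above the reactant at its lowest located minimum at ωB97M-V/def2-TZVP//B3LYP-D3(BJ)/def2-SVP in the gas phase, came out 0.2 kcal/mol too small, which counts as a hit. Going from the cyclopropyl member to the acetyl member, the barrier in electronic energy above the reactant at its lowest located minimum at ωB97M-V/def2-TZVP//B3LYP-D3(BJ)/def2-SVP in the gas phase of the acetyl member lies 3.2 kcal/mol below that of the cyclopropyl member.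

Now the two transition states, one thing at a time. For these I need bond orders and charges: the bond orders are of Wiberg's kind, in the IAO basis and the charges are IAO charges, at B3LYP-D3(BJ)/def2-SVP. Start with C9-C2, the bond that C2 loses. Looking at each saddle point, the share of its change in bond order that C9-C2 has made at the transition state of the cyclopropyl member, 47%, and that at the transition state of the acetyl member, 50%, are about the same. As for the place of each saddle point on its path, the transition state is central in both members.

Where each step ends matters too. With the open chains reached, the reaction energy in electronic energy between the separate, relaxed molecules of the two sides at ωB97M-V/def2-TZVP//B3LYP-D3(BJ)/def2-SVP in the gas phase for the acetyl member, 5.9 kcal/mol, is higher than that for the cyclopropyl member, 0.0 kcal/mol. Taken at the geometry's own level, the barrier in electronic energy above the reactant at its lowest located minimum at B3LYP-D3(BJ)/def2-SVP in the gas phase for the cyclopropyl member, 36.6 kcal/mol, is higher than that for the acetyl member, 33.1 kcal/mol.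

Back to the saddle points and the two ends of the breaking bond. On C2, the carbon that carries the changed group, the charge on C2 at the transition state of the acetyl member, -0.01 e, is more negative than that at the transition state of the cyclopropyl member, 0.08 e. At the methylene end, the charge on C9 at the transition state of the acetyl member, -0.31 e, is more positive than that at the transition state of the cyclopropyl member, -0.37 e.

Does the charge on C9 at the transition state go along with the barrier here?

In this pair the lower barrier in electronic energy above the reactant at its lowest located minimum at ωB97M-V/def2-TZVP//B3LYP-D3(BJ)/def2-SVP in the gas phase goes with the less negative charge on C9 at the transition state.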